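What can be read from the drawing alone? The reactant `[H]/[N:4]=[C:6](\C)C1[CH2:5][CH:1]1[NH2:8]` is a three-membered carbon ring. One ring carbon, C1, bears the amine nitrogen N8 with its hydrogen H8. The neighbouring, unlabelled ring carbon bears the imine carbon C6, which carries a methyl group and is doubly bound to N4. The third ring member is the methylene carbon C5. In the product `[H]/[N:8]=[CH:1]/C1[C:6](C)([NH2:4])[CH2:5]1` the roles have been exchanged. C5 has let go of C1 and is attached to C6, so that C6 is now a ring carbon bearing the methyl group and the amine N4. C1 stands outside the ring as the carbon of an imine with N8. Written out bond by bond: C5-C6 forms, N4-H8 forms, C1-C5 breaks and N8-H8 breaks. The reacting atoms form a ring of six atoms at the transition state.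

What would one say without a computer? The forecaster reasoned that imine and amine merely swap roles, and it expected a transition state in the middle of the path for that reason. It thought that both nitrogens carry the hydrogen comfortably, so the hydrogen transfer should run ahead. The forecaster pictured the carbon migration as trailing, with C5-C6 expected to close after N4-H8. From this it expected one saddle but a path in two visible stages, with the proton expected to govern one and the carbon shift the other. The forecaster argued that stretching a ring bond through a bridged arrangement with poor overlap should cost a great deal of energy.

Two conventions have to be known before any number can be trusted. For the bonds, the bond orders are of Wiberg's kind, in the IAO basis. For the energies, barriers are counted from the minimum at the reactant end of the path; unless something else is named they are given in electronic energy, in the gas phase, at B3LYP-D3(BJ)/def2-SVP.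

Where is the top of the path, and where do the four bonds stand there? The place to look is the hydrogen between its two nitrogens and the methylene carbon between its two partners: at 46% of the stretch of the path in which the bonds change the electronic energy at B3LYP-D3(BJ)/def2-SVP in the gas phase is 44.9 kcal/mol above the minimum at the reactant end of the path, with C5-C6 at 2.32 Å (bond order 0.24), N4-H8 at 1.27 Å (0.47), C1-C5 at 2.24 Å (0.33), N8-H8 at 1.31 Å (0.43). On the position of the saddle point, the blind forecast that the transition state would be central holds: judged by how far the bond changes have come, the transition state is central.

How high is that in full? The climb comes out as a 44.9 kcal/mol barrier in electronic energy above the minimum at the reactant end of the path at B3LYP-D3(BJ)/def2-SVP in the gas phase. A second functional on the same geometry yields a 53.5 kcal/mol barrier in electronic energy above the minimum at the reactant end of the path at ωB97M-V/def2-TZVP//B3LYP-D3(BJ)/def2-SVP in the gas phase. The blind forecast of 40.0 kcal/mol for the barrier in electronic energy above the minimum at the reactant end of the path at B3LYP-D3(BJ)/def2-SVP in the gas phase lies 4.9 kcal/mol under the calculated value.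

What remains to be done beyond the top? The thing to check next is whether the hydrogen has settled on N4 and how close C5 has come to C6: at 74% of the stretch of the path in which the bonds change the electronic energy at B3LYP-D3(BJ)/def2-SVP in the gas phase is 31.3 kcal/mol above the minimum at the reactant end of the path, with C5-C6 at 2.07 Å (bond order 0.59), N4-H8 at 1.03 Å (0.81), C1-C5 at 2.39 Å (0.08), N8-H8 at 1.83 Å (0.10).

Do the bonds change in sequence, then? Two midpoints have to be known for that. For the hydrogen's new bond, N4-H8 reaches half of its change at 46% of the stretch of the path in which the bonds change. For the new carbon-carbon bond, C5-C6 reaches half of its change at 65% of that stretch. Concerning the sequence, the blind forecast that N4-H8 would change before C5-C6 along the path holds: along the path C5-C6 lags behind N4-H8. And the breaking ring bond against the forming one? Here along the path C5-C6 lags behind C1-C5. Does such a spread divide the path into parts? As to its shape, the blind forecast that the path would run in two stages does not hold: the path runs in one stage.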